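Which bonds change when the two molecules below combine, and what barrier does the step have? In `Br[C:10]([CH:2]=[C:5]=[O:6])=[O:3]`, C10 carries a bromine atom and a double bond to O3, and C2, with one hydrogen, links it to the ketene carbon C5, which is double bonded to O6. In `C[C:4](C(F)(F)F)=[O:7]`, the carbonyl carbon C4 carries a methyl group and a trifluoromethyl group and is double bonded to O7. The product is `C[C@:4]1(C(F)(F)F)[O:3][C:10](Br)=[CH:2][C:5](=[O:6])[O:7]1`. The step drawn here, read from left to right, is a [4+2] cycloaddition of an alpha-oxoketene with a carbonyl compound to a 1,3-dioxin-4-one. Two bonds form, O3-C4 and C5-O7: the oxygen on C10 joins the ketone carbon, and the ketone oxygen joins the ketene carbon. C4-O7 drops to a single bond, O3-C10 drops to a single bond, and C2-C5 drops to a single bond, while C10-C2 rises to a double bond. The product holds a six-membered ring of O3, C4, O7, C5, C2 and C10. In that ring, C4 bears four different groups and is drawn as a stereocentre, and C10 is an alkene carbon carrying bromine and O3. Each barrier stands above the separated molecules; the level is B3LYP-D3(BJ)/def2-SVP throughout, and the kind of energy is electronic; nothing was optimised in a solvent model: the gas-phase geometries are kept, and the energy in such a model is computed on them as they are. The barrier of this step is 2.1 kcal/mol in the gas phase, 5.0 kcal/mol in a conductor-like polarizable continuum model of acetonitrile: the change of medium shifts the barrier by +2.9 kcal/mol. Looking at all 86 counted steps of this class, the median of the shifts is +2.6 kcal/mol, and +1.2 kcal/mol to +3.4 kcal/mol is the span of eight in ten; this step, itself counted, lies within that span. Should a further step of the class come up, the estimate of the barrier in the conductor-like model of acetonitrile is the value in the gas phase plus 2.6 kcal/mol, in most cases within 1.4 kcal/mol, the farthest that the span runs from its median; such a margin leaves the continuum model's own error aside; more than half of the median shift is margin here (1.4 kcal/mol of 2.6 kcal/mol): the direction carries to a further step, the size much less so. On the present step 2.1 kcal/mol plus 2.6 kcal/mol comes out at 4.7 kcal/mol; the barrier computed in the conductor-like model of acetonitrile is 5.0 kcal/mol, a distance of 0.3 kcal/mol, inside the margin; the barrier in the gas phase, left as it is, lies 2.9 kcal/mol from the value computed in the conductor-like model of acetonitrile.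

How often such an estimate holds was counted on some computed cases of the class; for further cases it may hold less often.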